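Which bonds change in the step `CC(C)(C)[C:4]#[N+:2][N-:9]C.O=[N+]([O-])[CH:7]=[CH2:5]>>CC(C)(C)[C:4]1=[N:2][N:9](C)[CH2:5][C@H:7]1[N+](=O)[O-]`, how far have they come at the transition state, and what does the step cost?

In the first molecule, C4 carries a tert-butyl group and N9 carries a methyl group. N2 stands between them and carries no group of its own. As drawn, N2 bears a formal positive charge and N9 a formal negative one. In the second molecule, C7 carries the nitro group and C5 is a methylene end with no substituent. Partner A is `C[N-:9][N+:2]#[C:4]C(C)(C)C`, which bears N2, C4 and N9, and partner B is `[CH2:5]=[CH:7][N+](=O)[O-]`, which bears C5 and C7.

The step drawn here, read from left to right, is a 1,3-dipolar cycloaddition of a nitrile imine to an alkene.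

Two bonds form, C4-C7 and N9-C5, and they close a five-membered ring made of C4, N2, N9, C5 and C7. C7-C5 drops to a single bond, and C4-N2 is drawn as a double bond in the product. How far each bond has come needs a scale: the charges are IAO charges and the bond orders are of Wiberg's kind, in the IAO basis, at B3LYP-D3(BJ)/def2-SVP.

From the structures alone, the forecaster reasoned that the nitro group would drain electron density from the alkene and leave C5 as the electrophilic end. It reasoned that N9 would reach C5 readily with only a methyl group beside it. The forecaster expected C4-C7 to lag, with a tert-butyl group on one carbon and the nitro group on the other. N9-C5 should therefore be the shorter and further developed bond at the transition state. The forecaster judged that a reactive dipole and an activated alkene would ease the barrier. It also thought that the tert-butyl group would add to that barrier.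

Now the transition state itself. The path has a single stage, and the saddle point has a single imaginary frequency of 266i cm-1. The optimised structure shows 2.51 Å for C4-C7 and 2.17 Å for N9-C5 at the transition state. The product end of the path has a C4-C7 distance of 1.53 Å at the product end of the path and an N9-C5 distance of 1.46 Å. For the carbon-carbon contact, the blind forecast of 2.45 Å for C4-C7 at the transition state came out 0.06 Å too short, which counts as a hit. The forecast of 2.05 Å for N9-C5 came out 0.12 Å too short, which counts as a hit.

The bond orders of the new bonds give C4-C7 with a bond order of 0.17 and N9-C5 with a bond order of 0.32. Around the rest of the ring stand C4-N2 with a bond order of 2.17, C7-C5 with a bond order of 1.58 and N9-N2 with a bond order of 1.39. In terms of progress, C4-C7 has covered 16% of the way to its product bond order, and N9-C5 has covered 28% of the way to its product bond order. The pair comes with a synchronicity of 0.72 at the transition state. The blind forecast that N9-C5 would be further along than C4-C7 at the transition state has the numbers leaning in its favour: they put N9-C5 ahead, though not by enough on every measure for a firm call.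

Where on the path does this point lie? The two forming bonds have made 22% of their change in bond order on average at the transition state, and this is an early transition state.

Which partner gives electrons? Partner A has given up 0.19 e of charge at the transition state, and partner B has taken up 0.19 e of charge at the transition state. Among the frontier orbitals, the gap from the HOMO of partner B to the LUMO of partner A at B3LYP-D3(BJ)/def2-SVP, 7.8 eV, is larger than the gap from the HOMO of partner A to the LUMO of partner B at B3LYP-D3(BJ)/def2-SVP, 3.0 eV.

How high is the barrier, and where does the step end? For all energies, here the level is ωB97M-V/def2-TZVP//B3LYP-D3(BJ)/def2-SVP in the gas phase, energies are told in free energy (harmonic, 1 atm) and a barrier is measured from the complex of the two partners, save where something else is named. The calculation gives a barrier of 6.9 kcal/mol above the complex of the two partners, in free energy (harmonic, 1 atm) at ωB97M-V/def2-TZVP//B3LYP-D3(BJ)/def2-SVP in the gas phase. On this height, the blind forecast of 13.0 kcal/mol for the barrier in free energy (harmonic, 1 atm) above the complex of the two partners at ωB97M-V/def2-TZVP//B3LYP-D3(BJ)/def2-SVP in the gas phase came out 6.1 kcal/mol too high. For the whole step, the path has a reaction energy of -55.9 kcal/mol between the minima at the two ends of the path, in free energy (harmonic, 1 atm) at ωB97M-V/def2-TZVP//B3LYP-D3(BJ)/def2-SVP in the gas phase.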